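Let us put the reactant on the board, `C[C@@H:4]([C:8](O)=[O:6])[C:5](N)=O`, and read what sits around the reacting atoms. C4 is a saturated carbon that bears a methyl group, a hydrogen and two carbonyl carbons. One of these is C8, the carbon of the carboxylic acid group, with a hydroxyl group and the doubly bonded O6. The other is C5, the carbon of the primary amide group, with its own oxygen and an amino group.

Now the two products. Channel 1 gives `C/[CH:4]=[C:8](\O)[O:6][C:5](N)=O` and channel 2 gives `C/[CH:4]=[C:8](/O)[O:6][C:5](N)=O`. The list of bonds is the same for both. C5-O6 forms. C4-C5 breaks. C4-C8 rises to a double bond, and C8-O6 drops to a single bond. The four atoms C4, C8, O6 and C5 make up a ring of four at the transition state. What separates the channels is the geometry drawn at the new double bond. In the product of channel 1 the methyl group on C4 and the hydroxyl group on C8 are on the same side. In the product of channel 2 the methyl group and O6 are on the same side.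

What would one say with only the drawings in hand? The forecaster reasoned that in channel 2 the methyl group would lean toward the carbamoyl fragment bridging C4 and O6. It thought that a hydroxyl group is small and could turn its hydrogen aside, whereas the migrating fragment would be pinned by its two partial bonds. The forecaster expected that this contact would lift the saddle point of channel 2 above that of channel 1. It also reasoned that the methyl group could tilt to ease the contact, so the gap should stay small.

We look at the geometries next. For channel 1 the calculation gives lengths of 1.81 Å for C5-O6 and 2.19 Å for C4-C5 at the transition state of channel 1. For channel 2 it gives lengths of 1.85 Å for C5-O6 and 2.25 Å for C4-C5 at the transition state of channel 2. Before we speak of charges and of how far a bond has come, a word on definitions: charges are IAO charges and bond orders are Wiberg bond orders in the IAO basis, at B3LYP-D3(BJ)/def2-SVP on the data set's geometries. On where the saddle points stand between the two sides, the transition state is central in both channels. On the two bonds to C5 in channel 2, at the transition state of channel 2, C4-C5 is further along than C5-O6. On the charges, the two channels are about the same in the charge on C5 and the charge on C4, all at the transition state. The atom that differs is the receiving oxygen: the calculation finds that the charge on O6 at the transition state of channel 1, -0.49 e, is more positive than that at the transition state of channel 2, -0.52 e.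

Now we need energies, and a convention for them: barriers are counted from the reactant as the data set optimised it on its own; unless something else is named they are given in electronic energy, in the gas phase, at B3LYP-D3/TZVP. The energies are the RGD1 data set's own, at B3LYP-D3/TZVP; the set assigned each saddle point to its reaction with a trained classifier and reports no path followed from any of them at a DFT level; bond orders and charges are ours, at B3LYP-D3(BJ)/def2-SVP on the data set's geometries. On which barrier lies where, the blind forecast that channel 1 would have the lower barrier holds: the barrier in electronic energy at B3LYP-D3/TZVP in the gas phase (above the reactant as the data set optimised it on its own) on channel 1, 69.9 kcal/mol, is lower than that on channel 2, 74.2 kcal/mol. Set side by side, the calculation finds that the barrier in electronic energy at B3LYP-D3/TZVP in the gas phase (above the reactant as the data set optimised it on its own) of channel 2 lies 4.3 kcal/mol above that of channel 1. No winner is named among these channels: the data set holds further channels from this reactant that are not told here. On the size of the gap, the blind forecast of 1.5 kcal/mol for the gap by which channel 1 would lie below the other, both barriers taken in electronic energy at B3LYP-D3/TZVP in the gas phase (above the reactant as the data set optimised it on its own), came out 2.8 kcal/mol too small. For the two products the calculation finds that the reaction energy in electronic energy at B3LYP-D3/TZVP in the gas phase (between the molecules of the two sides, each as the data set optimised it on its own) on channel 1, 22.9 kcal/mol, and that on channel 2, 23.4 kcal/mol, are about the same.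

Which distance at the transition state goes with the barrier in this pair?

In this pair the lower barrier in electronic energy at B3LYP-D3/TZVP in the gas phase goes with the shorter C4-C5 distance at the transition state.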